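The reactant end of the path holds two separate molecules, and the step runs as `C[C:2](C)=[S+:1][O-:6].Clc1ccc([C:7]#[CH:4])cc1>>C[C:2]1(C)[S:1][O:6][C:7](c2ccc(Cl)cc2)=[CH:4]1`. As drawn, from left to right, this step is a 1,3-dipolar cycloaddition of a sulfine (a thiocarbonyl oxide) to an alkyne. The sulfine is `C[C:2](C)=[S+:1][O-:6]`: C2 carries two methyl groups and is double-bonded to S1, S1 is bonded to O6, and the formal charges lie on these two atoms, plus on S1 and minus on O6. The alkyne is `Clc1ccc([C:7]#[CH:4])cc1`: C7 bears the chlorophenyl ring, C4 bears the terminal hydrogen, and a triple bond joins the two carbons. In the drawn product `C[C:2]1(C)[S:1][O:6][C:7](c2ccc(Cl)cc2)=[CH:4]1` a ring of five atoms contains C2, S1, O6, C7 and C4. Two bonds form to make it, C2-C4 and O6-C7, so the carbon of the sulfine attaches to the terminal alkyne carbon and the oxygen attaches to the carbon that bears the aryl ring. C2-S1 drops to a single bond. C4-C7 is triple in the alkyne and double in the product, as drawn; the two methyl groups stay on C2 and the chlorine stays on its ring. The drawn product carries no formal charges. What remains open is the route between these two ends and the energies along it.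

Energies are given in electronic energy at B3LYP-D3(BJ)/def2-SVP in the gas phase and a barrier is counted from the complex of the two partners, unless something else is named. Charges are IAO charges and bond orders are Wiberg bond orders in the IAO basis. The pairs to watch are C2 with C4 and O6 with C7. At 1% of the stretch of the path in which the bonds change, the electronic energy at B3LYP-D3(BJ)/def2-SVP in the gas phase is 13.7 kcal/mol above the complex of the two partners, with C2-C4 at 2.55 Å (bond order 0.07), O6-C7 at 2.72 Å (0.04).

Where on the path does the transition state lie? 30% of the stretch of the path in which the bonds change lies before the transition state. Judged by the two forming bonds, is that position early or late? Early or late is judged here by the bond orders: on average the two forming bonds have come 31% of their way at the transition state (early under 40%, late over 60%), which makes it early; the place on the way, in per cent of the stretch, is a second measure. How high does the saddle point stand? The calculation gives a barrier of 22.2 kcal/mol above the complex of the two partners, in electronic energy at B3LYP-D3(BJ)/def2-SVP in the gas phase. Beside it stands the computed value of a barrier of 30.4 kcal/mol above the complex of the two partners, in electronic energy at ωB97M-V/def2-TZVP//B3LYP-D3(BJ)/def2-SVP in the gas phase.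

Which of C2-C4 and O6-C7 has come further at the transition state? At the transition state, C2-C4 is further along than O6-C7. Do the two bonds change together or one after the other? Along the path O6-C7 lags behind C2-C4. C2-C4 reaches half of its change at 34% of the stretch of the path in which the bonds change, and O6-C7 reaches half of its change at 62% of that stretch. Along the path the bonds change in one stage.

Attention now returns to O6 and C7, with C2 and C4 beside them. At 76% of the stretch of the path in which the bonds change, the electronic energy at B3LYP-D3(BJ)/def2-SVP in the gas phase is 5.9 kcal/mol below the complex of the two partners, with C2-C4 at 1.56 Å (bond order 0.95), O6-C7 at 1.88 Å (0.71). The path goes on beyond the point at 76% of that stretch: the energy there is still 44.5 kcal/mol above the minimum at the product end of the path. The step has a -50.4 kcal/mol reaction energy between the minima at the two ends of the path, in electronic energy at B3LYP-D3(BJ)/def2-SVP in the gas phase. Oxidised sulfur needs a larger basis than def2-SVP. On the same geometries the more reliable ωB97M-V/def2-TZVP gives this step a reaction energy of -41.9 kcal/mol.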